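Look at the reacting atoms in this reaction and read off the groups that sit on each of them: `CC/[N:1]=[C:8](\C)[N:2](C)[C:3](=O)c1ccoc1>>CC[N:1](/[C:8](C)=[N:2]/C)[C:3](=O)c1ccoc1`. The step drawn here, read from left to right, is a 1,3-shift of an acyl group between the two nitrogens of an amidine.

What does the reactant hold, atom by atom? N1 bears an ethyl group and is joined by a double bond to C8. C8 bears a methyl group and is joined by a single bond to N2, so you find this carbon between the two nitrogens. And N2? It has three single bonds: to C8, to its own methyl group and to the acyl carbon C3. No hydrogen sits on either nitrogen, and you can tell the two apart by their groups, ethyl on N1 and methyl on N2.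

What is C3? It is a carbonyl carbon, holding a doubly bonded oxygen and a furan ring, a ring of five atoms with four carbons and one oxygen. The ring is attached through a carbon that has no bond to the ring oxygen. In the reactant, C3 and N1 are linked through N2 and C8.

Now, which bonds change? You can name four. The C3-N1 bond forms. The C3-N2 bond breaks. N2-C8 rises to a double bond, and C8-N1 drops to a single bond.

What is new in the product? N1 now has three single bonds, to its ethyl group, to C3 and to C8, and N2 bears its methyl group and a double bond to C8.

Electronic energies in the gas phase, barriers from the reactant at its lowest located minimum; both levels on geometries from B3LYP-D3(BJ)/def2-SVP. This step's barrier reads 28.9 kcal/mol at B3LYP/def2-SVP and 29.3 kcal/mol at B3LYP-D3(BJ)/def2-SVP, a move by +0.4 kcal/mol. For that change the class's median is +0.1 kcal/mol over 49 steps computed alike; eight of ten lie between -0.8 kcal/mol and +0.8 kcal/mol; this step lies inside that span. Between B3LYP/def2-SVP and B3LYP-D3(BJ)/def2-SVP the class's median move is small, +0.1 kcal/mol: on a next step of this class computed alike it is the allowance that counts: 0.9 kcal/mol around the barrier at B3LYP/def2-SVP with the median added, as in eight of ten or more of these steps. On this step itself 28.9 kcal/mol with the median added gives 29.0 kcal/mol, 0.3 kcal/mol from the 29.3 kcal/mol at B3LYP-D3(BJ)/def2-SVP: within that allowance; with nothing added the two barriers lie 0.4 kcal/mol apart; this step is one of the 49 steps counted.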